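How high is the barrier of the step `C[C:3](=[C:5](C)C)/[C:6](O)=[CH:2]/O>>C[C:3]1=[C:6](O)[CH:2](O)[C:5]1(C)C`, and what does its transition state look like?

The forecaster thought of a pericyclic ring closure of a four-electron chain. The drawn structures give the atoms for it. In the reactant, C3 carries a methyl group and a double bond to C5, which bears two methyl groups; C6 carries a hydroxyl group and a double bond to C2, which bears the second hydroxyl group; C3 and C6 are joined by a single bond. On the way to the product, C5-C2 forms and closes a ring of four carbons, C3-C5 and C6-C2 each drop to a single bond, and C6-C3 rises to a double bond.

The forecaster reasoned that the product would trade two conjugated double bonds and an open chain for one double bond and a square ring. It concluded that such a closure should be uphill. The forecaster expected the two methyl groups on C5 to help a little once C5 had become a saturated ring carbon. It thought that the hydroxyl group on C2 would lose a little conjugation on moving to a saturated carbon. The methyl group on C3 was thought to be a spectator. On balance the barrier should lie somewhat below that of the unsubstituted diene closure. The forecaster reasoned that an uphill step should have a product-like transition state past the midpoint in geometry. It expected the forming C5-C2 bond there to stand closer to a full single bond than to nonbonded separation.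

Now to the calculation. Unless something else is named, an energy here is an electronic energy at ωB97M-V/def2-TZVP on geometries from B3LYP-D3(BJ)/def2-SVP in the gas phase, and a barrier is counted from the minimum at the reactant end of the path. The path runs in one stage, through a transition state with a single imaginary frequency of 302i cm-1. For the climb to that point, the calculation gives a barrier of 34.0 kcal/mol in electronic energy above the minimum at the reactant end of the path at ωB97M-V/def2-TZVP//B3LYP-D3(BJ)/def2-SVP in the gas phase. The blind forecast of 40.0 kcal/mol for the barrier in electronic energy above the minimum at the reactant end of the path at ωB97M-V/def2-TZVP//B3LYP-D3(BJ)/def2-SVP in the gas phase was 6.0 kcal/mol too high. The closure as a whole comes out with a reaction energy in electronic energy between the minima at the two ends of the path at ωB97M-V/def2-TZVP//B3LYP-D3(BJ)/def2-SVP in the gas phase that comes to 0.2 kcal/mol.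

Turning to the geometry, the new bond shows C5-C2 at 2.22 Å at the transition state. The forecast of 2.15 Å for C5-C2 was 0.07 Å too short, which counts as a hit. In the finished ring the optimised structure has C5-C2 at 1.59 Å at the product end of the path.

The bond orders are of Wiberg's kind, in the IAO basis and the charges are IAO charges, at B3LYP-D3(BJ)/def2-SVP. The end carbon C2 has 0.03 e on C2 at the reactant end of the path and 0.01 e on C2 at the transition state. Its partner C5 has 0.02 e on C5 at the reactant end of the path and 0.03 e on C5 at the transition state. The two outer bonds of the chain carry a C3-C5 bond order of 1.29 and a C6-C2 bond order of 1.28. The middle bond of the chain carries a C6-C3 bond order of 1.46. The bond that closes the ring carries a C5-C2 bond order of 0.45. C5-C2 stands at 47% of its change in bond order. On the position of the saddle point along the path, the blind forecast that the transition state would be late does not hold: this is a central transition state.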